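`C[C:4](=[O:9])[N:8](c1ccc(Cl)cc1)[SiH3:3]`

The bonds to make and break all lie among four labelled atoms, Si3, N8, C4 and O9, in `C[C:4](=[O:9])[N:8](c1ccc(Cl)cc1)[SiH3:3]>>C/[C:4]([O:9][SiH3:3])=[N:8]\c1ccc(Cl)cc1`. As drawn, from left to right, this step is a 1,3-shift of a silyl group from nitrogen to oxygen.

Start with the reactant, an acetamide with no hydrogen left on its nitrogen. N8 has three neighbours: the carbonyl carbon C4, the silicon Si3 and one carbon of a chlorophenyl ring. The chlorine stands para to N8 on that ring. C4 carries a methyl group, a single bond to N8 and a double bond to O9. O9 is bonded to C4 alone. Si3 bears three hydrogens, and N8 is its fourth neighbour. The whole molecule is neutral, and no formal charge is drawn on any atom.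

N8, C4 and O9 make a chain of three atoms. Si3 is bonded to one end of that chain in the reactant and to the other end in the product. One bond is made: Si3-O9 forms. One bond is lost: Si3-N8 breaks. Two further bonds change order inside the chain, and neither of them is broken. N8-C4 rises to a double bond, and C4-O9 drops to a single bond.

In the product, `C/[C:4](=[N:8]\c1ccc(Cl)cc1)[O:9][SiH3:3]`, the carbonyl group has given way to a carbon-nitrogen double bond. O9 now bears C4 and Si3, and N8 bears C4 and the chlorophenyl ring. The silicon keeps its three hydrogens, and C4 keeps its methyl group.

In this class one molecule passes through the saddle point; level, geometries and harmonic frequencies: B3LYP-D3(BJ)/def2-SVP, gas phase; both barriers count from the reactant at its lowest located minimum. Vibrations keep half a quantum each even at absolute zero: the zero-point energy; its change on the way to the saddle point goes into the barrier. In electronic energy 12.3 kcal/mol, with zero-point energy 12.3 kcal/mol: this reaction's correction comes to 0.0 kcal/mol. Four in five of 104 counted reactions of the class show a correction from -0.8 kcal/mol to -0.3 kcal/mol, median -0.5 kcal/mol. For a further reaction of the class: its electronic barrier less 0.5 kcal/mol, margin 0.3 kcal/mol: enough in at least four of five counted reactions. What the median correction gives here, 11.8 kcal/mol, misses the computed 12.3 kcal/mol by 0.5 kcal/mol: outside the margin.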